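Which bonds have to be made and which double bonds have to be given up can be read from the labels of the reaction as drawn: `C=C[C:9]([CH:1]=[CH2:6])=[O:2].C1C[CH:4]=[CH:3]1>>C=C[C:9]1=[CH:1][CH2:6][C@H:3]2CC[C@H:4]2[O:2]1`. As drawn, from left to right, this step is a hetero-Diels-Alder reaction of a heterodiene with an alkene. Two bonds form, C6-C3 and O2-C4. C6-C1 drops to a single bond, C9-O2 drops to a single bond, and C3-C4 drops to a single bond. C1-C9 rises to a double bond. The heterodiene `C=C[C:9](=[O:2])[CH:1]=[CH2:6]` is divinyl ketone: a carbonyl carbon, C9, with its oxygen O2 and a vinyl group on each side. Its four reacting atoms run O2, C9, C1, C6, where C1 is the vinyl carbon bonded to C9, with one hydrogen, and C6 is the methylene end of that vinyl group. The other vinyl group has no label, and none of its bonds is on the list of changes. The alkene `[CH:4]1=[CH:3]CC1` is cyclobutene, a ring of four carbons. C3 and C4 are its two alkene carbons, each with one hydrogen, and the remaining two ring carbons are unlabelled methylene groups. Neither molecule has any further substituent at the reacting atoms. At the saddle point the reacting atoms form a ring of six atoms, and the shape is exo. The new ring in the product has six atoms, O2, C9, C1, C6, C3 and C4, and it shares C3-C4 with the four-membered carbon ring. O2 is now a ring oxygen between C9 and C4. C9 bears the unlabelled vinyl group and the ring double bond to C1. C6 is a ring methylene bonded to C3, and C3 and C4 each bear one hydrogen.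

Electronic energies in the gas phase, barriers from the separated molecules; both levels on geometries from B3LYP-D3(BJ)/def2-SVP. Between B3LYP-D3(BJ)/def2-SVP and B3LYP-D3(BJ)/def2-TZVP this step's barrier moves by +3.1 kcal/mol: from 12.9 kcal/mol to 16.0 kcal/mol. Over 153 steps of the class, computed alike, that change has a median of +3.8 kcal/mol; its middle eight tenths run from +3.0 kcal/mol to +4.5 kcal/mol: this step lies inside that span. In eight of ten or more of these steps the class's median, added to the barrier at B3LYP-D3(BJ)/def2-SVP, gave the barrier at B3LYP-D3(BJ)/def2-TZVP to within 0.8 kcal/mol: on a next step of the class computed alike allow for that much. Tried on this step: 16.7 kcal/mol expected, 16.0 kcal/mol found at B3LYP-D3(BJ)/def2-TZVP: off by 0.7 kcal/mol, inside the allowance.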